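Notes to self on `CC[C:5]#[N+:4][CH2-:7].COC[CH:8]=[CH2:1]>>CC[C:5]1=[N:4][CH2:7][CH2:1][C@H:8]1COC`. Start with what sits where. In `CC[C:5]#[N+:4][CH2-:7]` the carbon C5 carries an ethyl group, N4 bears the formal positive charge, and the methylene end C7 bears the formal negative charge and only hydrogens. In `COC[CH:8]=[CH2:1]` the atom C1 is a plain methylene end, while C8 carries the methoxymethyl group; the ether oxygen is one carbon away from the double bond. Going to `CC[C:5]1=[N:4][CH2:7][CH2:1][C@H:8]1COC`, C5-C8 forms and C7-C1 forms, C5-N4 drops from a triple to a double bond, and C8-C1 drops to a single bond. The product is a five-membered ring with the methoxymethyl group on the ring carbon next to the imine carbon.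

The forecaster reasoned that nothing on the dipole spreads out the negative charge, so it should be a high-energy species that reacts readily even with an ordinary alkene. It thought that the distant ether oxygen would neither help nor hamper the double bond. The climb was expected to come from disturbing the alkene and bending the dipole somewhat. The forecaster argued that trading two pi bonds and a charge-separated dipole for two sigma bonds and a neutral ring should release much energy.

Convention before any energy: barriers are counted from the separated molecules; unless something else is named they are given in electronic energy, in the gas phase, at ωB97M-V/def2-TZVP//B3LYP-D3(BJ)/def2-SVP. For this saddle point the calculation gives a barrier of 4.9 kcal/mol in electronic energy above the separated molecules at ωB97M-V/def2-TZVP//B3LYP-D3(BJ)/def2-SVP in the gas phase. On the height of the climb, the blind forecast of 9.0 kcal/mol for the barrier in electronic energy above the separated molecules at ωB97M-V/def2-TZVP//B3LYP-D3(BJ)/def2-SVP in the gas phase came out 4.1 kcal/mol too high. The product side comes with a -79.1 kcal/mol reaction energy in electronic energy between the separate, relaxed molecules of the two sides at ωB97M-V/def2-TZVP//B3LYP-D3(BJ)/def2-SVP in the gas phase. The blind forecast of -57.0 kcal/mol for the reaction energy in electronic energy between the separate, relaxed molecules of the two sides at ωB97M-V/def2-TZVP//B3LYP-D3(BJ)/def2-SVP in the gas phase came out 22.1 kcal/mol too high.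

Now the same geometries at the other levels: with the saddle point and the minima on both sides kept as optimised at B3LYP-D3(BJ)/def2-SVP, the barrier in electronic energy above the separated molecules in the gas phase comes to 1.5 kcal/mol at B3LYP-D3(BJ)/def2-SVP, 7.8 kcal/mol at B3LYP/6-31G(d), 4.6 kcal/mol at ωB97X-D/6-311+G(d,p) and 4.9 kcal/mol at ωB97M-V/def2-TZVP. Counted against the geometry's own level, going from B3LYP-D3(BJ)/def2-SVP to B3LYP/6-31G(d)//B3LYP-D3(BJ)/def2-SVP, in electronic energy in the gas phase, raises the barrier, counted from the separated molecules, by 6.3 kcal/mol. Likewise, going from B3LYP-D3(BJ)/def2-SVP to ωB97X-D/6-311+G(d,p)//B3LYP-D3(BJ)/def2-SVP, in electronic energy in the gas phase, raises the barrier, counted from the separated molecules, by 3.1 kcal/mol.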